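`C/[CH:2]=[CH:10]/C.O=[N+]([O-])c1ccc([C:3](=[O:6])[O:5][OH:7])cc1>>C[C@@H:2]1[C@@H:10](C)[O:7]1.O=[N+]([O-])c1ccc([C:3]([OH:6])=[O:5])cc1`

`C/[CH:2]=[CH:10]/C(F)(F)F.O=[N+]([O-])c1ccc([C:3](=[O:6])[O:5][OH:7])cc1>>C[C@H:2]1[C@H:10](C(F)(F)F)[O:7]1.O=[N+]([O-])c1ccc([C:3]([OH:6])=[O:5])cc1`

Read from left to right, both reactions drawn here are of one class: each is an epoxidation of an alkene by a peracid (the Prilezhaev reaction).

What stays the same in both reactions is the peracid. Its benzene ring carries a nitro group and, opposite that group on the ring, the carbonyl carbon C3. C3 holds the carbonyl oxygen O6 and the peroxide chain through O5 to O7, and H7 sits on O7. The alkene partner is likewise built alike in both: a trans double bond C2-C10 with a methyl group on C2.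

The bond changes are common to the two reactions. O7 is the oxygen transferred to the alkene: the O7-O5 bond breaks, while C2-O7 and C10-O7 form. H7 passes from O7 to O6, a transfer in which O7-H7 breaks and H7-O6 forms. The C2-C10 double bond drops to a single bond, C3-O6 drops to a single bond, and O5-C3 rises to a double bond.

The one group that is changed is the substituent on C10: a methyl group in the methyl member and a trifluoromethyl group in the trifluoromethyl member. It stands directly on a reacting atom, C10, which acquires a bond to oxygen.

Each member yields an epoxide, a three-membered ring of C2, C10 and O7 that retains the substituents of both carbons. The second product, identical for the two members, is the carboxylic acid of the nitroarene.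

Every barrier below is an electronic energy at B3LYP-D3(BJ)/def2-SVP; no structure is optimised anew in the solvent model: the geometries are the gas-phase ones; for either member a barrier is the height above the separated molecules; no lower barrier is named where the two lie within 1.0 kcal/mol. In the gas phase one finds a barrier of 7.6 kcal/mol for the methyl member and of 13.4 kcal/mol for the trifluoromethyl member; the gap is 5.8 kcal/mol, and the lower barrier is the methyl member's. The methyl member's barrier stands at 6.7 kcal/mol and the trifluoromethyl member's at 12.5 kcal/mol in a conductor-like polarizable continuum model of toluene: the methyl member has the lower one, by 5.8 kcal/mol. From the gas phase to the conductor-like model of toluene the methyl member's barrier moves by -0.9 kcal/mol and the trifluoromethyl member's by -0.9 kcal/mol: taken as the trifluoromethyl member's barrier less the methyl member's, the gap is +5.8 kcal/mol before the change and after, no move to the tenth. Taking the counted pairs of the class together, 549 pairs of 402 reactions, the sizes of the moves have these medians: 0.8 kcal/mol for a barrier, 0.3 kcal/mol for a gap; for eight of ten gaps the move is 0.7 kcal/mol or less; among the 388 pairs with a called gap in the gas phase the order is the same in the conductor-like model of toluene for 357, the other way round for none and too close to call for 31; this pair is one of those counted. Turning to a further pair of the class, carry the gap over from the gas phase to the conductor-like model of toluene unchanged and allow 0.7 kcal/mol, which covers eight cases of ten; a barrier by itself moves by 0.8 kcal/mol in the median, at least twice as far as a gap (0.3 kcal/mol); these numbers leave aside how near the continuum model comes to the truth. This pair's own move of the gap, 0.0 kcal/mol, lies within the 0.7 kcal/mol of eight in ten; the methyl member has the lower barrier in the gas phase and in the conductor-like model of toluene alike: the order holds.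

How often such an estimate holds was counted on some computed cases of the class; for further cases it may hold less often.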